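`C[C:8](c1ccccc1)=[N+:3]=[N-:1].[CH2:5]=[CH2:4]>>C[C@:8]1(c2ccccc2)[N:3]=[N:1][CH2:4][CH2:5]1`

`COC(=O)[C:8](C)=[N+:3]=[N-:1].[CH2:5]=[CH2:4]>>COC(=O)[C@:8]1(C)[N:3]=[N:1][CH2:4][CH2:5]1`

As drawn, from left to right, either reaction is a 1,3-dipolar cycloaddition of a diazo compound to an alkene.

The phenyl member and the methoxycarbonyl member share the same partner, ethylene, with C4 and C5 as its two carbons. They also share the same working end on the diazo compound: a carbon, C8, carrying a methyl group and double-bonded to N3, which is bonded in turn to the terminal nitrogen N1. As drawn, N3 bears the positive charge and N1 the negative one. Two bonds form, C8-C5 and N1-C4, and no bond breaks outright, so every atom of both partners ends up in the product. C8-N3 drops to a single bond, C5-C4 drops to a single bond, and the drawn charges are gone. The one change is the second substituent on C8. In the phenyl member it is a benzene ring attached through one of its carbons; in the methoxycarbonyl member it is a methyl ester attached through its carbonyl carbon. Either group sits directly on C8, an atom that picks up a new bond, and stays outside the new ring. Each product is a five-membered ring of C8, N3, N1, C4 and C5, drawn with a nitrogen-nitrogen double bond and with two methylene carbons, C4 and C5. In it, C8 holds the methyl group, the changed group, N3 and C5.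

No structure is optimised anew for either level: the geometries are those of B3LYP-D3(BJ)/def2-SVP; the barriers are given in electronic energy, in the gas phase; for either member a barrier is the height above the separated molecules; no lower barrier is named where the two lie within 1.0 kcal/mol.

The phenyl member comes to a barrier of 18.5 kcal/mol at B3LYP/def2-SVP, the methoxycarbonyl member to one of 19.9 kcal/mol: the phenyl member has the lower barrier, by 1.4 kcal/mol.

The barriers at B3LYP-D3(BJ)/def2-SVP are 11.3 kcal/mol for the phenyl member and 13.1 kcal/mol for the methoxycarbonyl member; between the two lies a gap of 1.8 kcal/mol, the phenyl member being the lower.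

With the change of level the phenyl member's barrier moves by -7.2 kcal/mol and the methoxycarbonyl member's by -6.8 kcal/mol: the gap (the methoxycarbonyl member's barrier less the phenyl member's) goes from +1.4 kcal/mol to +1.8 kcal/mol and so moves by 0.4 kcal/mol.

Taking the counted pairs of the class together, 122 pairs of 139 reactions, 7.0 kcal/mol is the median size of a barrier's move and 0.5 kcal/mol that of a gap's; eight of ten gaps move by 1.1 kcal/mol or less; where the gap is called at B3LYP/def2-SVP, in 102 pairs, the order holds at B3LYP-D3(BJ)/def2-SVP in 97, turns in none and is too close to call in 5; the count takes in this pair too.

When a further pair of the class is taken up, the gap at B3LYP/def2-SVP stands for the gap at B3LYP-D3(BJ)/def2-SVP, give or take 1.1 kcal/mol in eight cases of ten; a single barrier is another matter: its median move, 7.0 kcal/mol, is at least twice the gap's, 0.5 kcal/mol; these numbers are on the change of level alone, not on how true either level is.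

This pair's gap moves by 0.4 kcal/mol, within the allowance of 1.1 kcal/mol; and the order stands: the lower barrier is the phenyl member's at B3LYP/def2-SVP and at B3LYP-D3(BJ)/def2-SVP.

How often such an estimate holds was counted on some computed cases of the class; for further cases it may hold less often.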